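`C[C@@:6]1(c2ccncc2)[CH:1]=[CH:8][C:7]1=O`

Which groups sit on the reacting atoms? C6 is a quaternary ring carbon and a stereocentre as drawn: it bears a methyl group and a pyridine ring joined through the carbon opposite the ring nitrogen, and its two remaining bonds run to C1 and C7. C7 is the carbonyl carbon. C1 and C8 each bear one hydrogen and share the carbon-carbon double bond. The reaction as drawn is `C[C@@:6]1(c2ccncc2)[CH:1]=[CH:8][C:7]1=O>>C/[C:6](c1ccncc1)=[CH:1]/[CH:8]=[C:7]=O`.

As drawn, from left to right, this step is an electrocyclic ring opening of a cyclobutenone to a vinylketene.

How large is the ring, and which bond opens it? C6, C1, C8 and C7 make up a four-membered ring in the reactant. The bond that breaks is C7-C6, between the carbonyl carbon and the carbon with the methyl group and the pyridine ring.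

What becomes of the other ring bonds? C7-C8 rises to a double bond, C1-C6 rises to a double bond, and C8-C1 drops to a single bond.

What is new in the product? It is an open chain ending in the ketene group at C7, which now bears C8 and the oxygen alone. The new C1-C6 double bond is drawn with the methyl group trans to C8.

Both barriers count from the minimum at the reactant end of the path, at B3LYP-D3(BJ)/def2-SVP, with geometries and harmonic frequencies of that level, as an ideal gas at 298.15 K and 1 atm; in this class one molecule passes through the saddle point.

A free energy of activation holds more than the electronic barrier: the changes in zero-point energy and thermal enthalpy, and the entropy change times minus the temperature.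

The electronic barrier of this step, 23.4 kcal/mol, becomes 21.6 kcal/mol in free energy: the correction amounts to -1.8 kcal/mol.

Taken alone the entropy term amounts to -0.1 kcal/mol; with one molecule, translation is kept and rotation nearly so, and what changes is vibration.

98 steps counted for the class: a median correction of -1.4 kcal/mol, four in five between -2.0 kcal/mol and -1.0 kcal/mol; this step's correction lies inside that range.

For a further step of the class: its electronic barrier less 1.4 kcal/mol, margin 0.6 kcal/mol: enough in at least four of five counted steps.

The rule's answer for this step is 22.0 kcal/mol, the calculated barrier 21.6 kcal/mol; they part by 0.4 kcal/mol: inside the margin.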